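The forecaster saw the structures, the bonds that change and what was being asked; it saw no energy, no length and no bond order from the calculation. The step as drawn is `CC[CH2:1][C@@H:5](CC)[O:6][C:3](SC)=[S:7]>>CC/[CH:1]=[CH:5]\CC.CS[C:3](=[O:6])[SH:7]`.

As drawn, from left to right, this step is a Chugaev elimination.

Reading the reactant from left to right, C1 is a carbon bearing an ethyl group and the hydrogen H1, and it is joined to C5. C5 carries a second ethyl group and the oxygen O6. O6 leads to C3, which holds the sulfur S7 by a double bond and also bears a sulfur with a methyl group on it. S7 takes H1 from C1, so H1-S7 forms and H1-C1 breaks, and C5-O6 breaks as well. In the products C1-C5 has risen to a double bond, O6-C3 has risen to a double bond and C3-S7 has dropped to a single bond. The reacting atoms form a ring of six atoms.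

The forecaster reasoned that the barrier would be dominated by the cost of breaking a strong carbon-oxygen bond and a carbon-hydrogen bond, with the compensating bonds only partly formed. It also expected the two ethyl groups on the same side of the new alkene to add a small cost. The forecaster reasoned that the large, soft sulfur would draw the hydrogen in closely by the transition state. It reasoned too that the strong carbon-oxygen bond would have to stretch until the forming carbonyl could drive its cleavage. The forecaster judged that bond breaking and bond making would stand at comparable stages, and that this would place the transition state centrally.

The saddle point located by the calculation has a single imaginary frequency of 331i cm-1. The bond to the oxygen starts from a C5-O6 distance of 1.46 Å at the reactant end of the path and reaches a C5-O6 distance of 2.18 Å at the transition state. The forecast of 2.05 Å for C5-O6 came out 0.13 Å too short, which counts as a hit. On the sulfur side of the transfer, the path ends with an H1-S7 distance of 1.36 Å at the product end of the path, and the saddle point has an H1-S7 distance of 1.85 Å at the transition state. The forecast of 1.70 Å for H1-S7 came out 0.15 Å too short. The bond that H1 leaves goes from an H1-C1 distance of 1.10 Å at the reactant end of the path to an H1-C1 distance of 1.22 Å at the transition state.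

Distances alone leave open how far each bond has come. Here bond orders are Wiberg bond orders in the IAO basis and charges are IAO charges, at B3LYP-D3(BJ)/def2-SVP. The optimised saddle point has H1-S7 with a bond order of 0.28 at the transition state, H1-C1 with a bond order of 0.61 and C5-O6 with a bond order of 0.24. In the heavy-atom frame it has C1-C5 with a bond order of 1.30, O6-C3 with a bond order of 1.55 and C3-S7 with a bond order of 1.28. H1-S7 stands at 30% of its change in bond order, and H1-C1 stands at 36% of its change in bond order. C5-O6 stands at 73% of its change in bond order. On average the three forming and breaking bonds stand at 46% of their change in bond order. The blind forecast that the transition state would be central holds: the saddle point is central. Within that saddle point, at the transition state, H1-S7 is less advanced than C5-O6, and at the transition state, H1-C1 is less advanced than C5-O6. The breaking of C5-O6 runs further ahead of the making of H1-S7 than the forecaster's guess of comparable stages allowed. Along the path the bonds change in one stage. O6 carries -0.30 e on O6 at the reactant end of the path and -0.45 e on O6 at the transition state.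

What remains is the height of the step. The setting, unless another is named: free energy (low modes after Grimme, 1 M), ωB97M-V/def2-TZVP//B3LYP-D3(BJ)/def2-SVP, the gas phase, with a barrier measured from the reactant at its lowest located minimum. The overall change comes with a reaction energy of -1.5 kcal/mol at ωB97M-V/def2-TZVP//B3LYP-D3(BJ)/def2-SVP in the gas phase, in free energy (low modes after Grimme, 1 M), between the separate, relaxed molecules of the two sides. The step itself carries a barrier of 36.6 kcal/mol at ωB97M-V/def2-TZVP//B3LYP-D3(BJ)/def2-SVP in the gas phase, in free energy (low modes after Grimme, 1 M), above the reactant at its lowest located minimum. The blind forecast of 37.0 kcal/mol for the barrier in free energy (low modes after Grimme, 1 M) above the reactant at its lowest located minimum at ωB97M-V/def2-TZVP//B3LYP-D3(BJ)/def2-SVP in the gas phase came out 0.4 kcal/mol too high, which counts as a hit.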